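Let us put both partners on the board as they stand at the reactant end, every bond still as drawn. On one side we have the hydrosulfide anion, `[SH-:6]`, a sulfur that carries one hydrogen and the negative charge. On the other side we have fluoroethane, `C[CH2:5][F:2]`, a methyl group joined to the methylene carbon C5, and C5 joined to the fluorine F2. On the product side we draw `C[CH2:5][SH:6]` and `[F-:2]`. The charge that was written on sulfur is now written on fluorine.

Reading the two drawings against each other, the bookkeeping is short. S6-C5 forms. C5-F2 breaks. The methyl group, the two hydrogens on C5 and the hydrogen on S6 keep their partners throughout. Both changes happen at the same carbon.

What do we want to know as we walk along? How high is the top of the path? Where in the stretch of bond change does the transition state lie? Does the path pass through one stage or through several? And where along the stretch does each of the two bonds reach the midpoint of its own change?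

We need two conventions on the board, and then we can walk. For the energies: energies are given in electronic energy at B3LYP-D3(BJ)/ma-def2-SVP (with p functions on hydrogen) in a conductor-like polarizable continuum model of acetonitrile, unless something else is named, and a barrier is counted from the complex of the two partners; the geometries were optimised in that medium too. For the bonds: the bond orders are of Wiberg's kind, in the IAO basis.

We start near the reactant end and look at the two distances around C5, the one to sulfur and the one to fluorine. In the calculation, at 5% of the stretch of the path in which the bonds change the electronic energy at B3LYP-D3(BJ)/ma-def2-SVP (with p functions on hydrogen) in a conductor-like polarizable continuum model of acetonitrile is 12.0 kcal/mol above the complex of the two partners, with S6-C5 at 2.90 Å (bond order 0.07), C5-F2 at 1.51 Å (0.75).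

Next we ask about the shape of the path as a whole. Here the path has a single stage. As for the top, the transition state comes at 45% of the stretch of the path in which the bonds change. By the same measure, judged by how far the bond changes have come, the transition state is central.

Now each bond by itself, on its own scale. For the bond to sulfur, S6-C5 reaches half of its change at 50% of the stretch of the path in which the bonds change. For the bond to fluorine, C5-F2 reaches half of its change at 39% of that stretch.

We go on past the top, toward the product end, and look again at the same two contacts of C5. What do sulfur and fluorine each hold of the carbon there, and where does the energy stand? The computed path says that at 77% of the stretch of the path in which the bonds change the electronic energy at B3LYP-D3(BJ)/ma-def2-SVP (with p functions on hydrogen) in a conductor-like polarizable continuum model of acetonitrile is 16.3 kcal/mol above the complex of the two partners, with S6-C5 at 2.22 Å (bond order 0.81), C5-F2 at 2.30 Å (0.09).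

That leaves the height of the top itself, the question we put on the board at the start. Along the path we have just walked, the top corresponds to a barrier of 25.8 kcal/mol in electronic energy above the complex of the two partners at B3LYP-D3(BJ)/ma-def2-SVP (with p functions on hydrogen) in a conductor-like polarizable continuum model of acetonitrile. On the same geometries, a second functional with its own basis set yields a barrier of 31.3 kcal/mol in electronic energy above the complex of the two partners at ωB97M-V/def2-TZVP//B3LYP-D3(BJ)/ma-def2-SVP (with p functions on hydrogen) in a conductor-like polarizable continuum model of acetonitrile.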